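`CN(C)C(=O)C[CH2:7][C:2](=O)[N:3]=[N+:6]=[N-:4]`

Let us begin at C2 on the board. It is a carbonyl carbon, and besides its oxygen it carries two neighbours: C7, a methylene carbon, and N3, the first atom of the azide chain N3, N6, N4. Beyond C7, one further methylene carbon leads to the dimethylamide group, which stands away from the reacting atoms.

Here is the step as drawn: `CN(C)C(=O)C[CH2:7][C:2](=O)[N:3]=[N+:6]=[N-:4]>>CN(C)C(=O)C[CH2:7][N:3]=[C:2]=O.[N:6]#[N:4]`.

As drawn, from left to right, this step is a Curtius rearrangement.

Reading the two sides against each other, we see C7-C2 break and N3-N6 break. C7-N3 forms as a new bond, C2-N3 rises to a double bond, and N6-N4 rises to a triple bond. N6 and N4 leave as dinitrogen, and the chain ends as an isocyanate.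

So we have two questions for the board. How high is the saddle point of this step above the reactant? And what becomes of that figure as we go from one kind of energy to the next?

We fix our convention now: barriers are counted from the reactant at its lowest located minimum; unless something else is named they are given in electronic energy, in the gas phase, at ωB97M-V/def2-TZVP//B3LYP-D3(BJ)/def2-SVP.

For the bare electronic energy, the calculation gives a barrier of 30.2 kcal/mol in electronic energy above the reactant at its lowest located minimum at ωB97M-V/def2-TZVP//B3LYP-D3(BJ)/def2-SVP in the gas phase.

We keep the same saddle point and bring in the vibrations at their zero point, and we write down a barrier of 27.5 kcal/mol in electronic energy with zero-point energy above the reactant at its lowest located minimum at ωB97M-V/def2-TZVP//B3LYP-D3(BJ)/def2-SVP in the gas phase.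

The enthalpy of activation is the heat content of the saddle point minus that of the reactant, taken at constant pressure, with the thermal motion of both included.

The next entry on the board is a barrier of 27.9 kcal/mol in enthalpy above the reactant at its lowest located minimum at ωB97M-V/def2-TZVP//B3LYP-D3(BJ)/def2-SVP in the gas phase.

Then we turn to free energy, where the computed step has a barrier of 26.9 kcal/mol in free energy (harmonic, 1 atm) above the reactant at its lowest located minimum at ωB97M-V/def2-TZVP//B3LYP-D3(BJ)/def2-SVP in the gas phase.

Treating the low modes differently, we arrive at a barrier of 27.0 kcal/mol in free energy (low modes after Grimme, 1 atm) above the reactant at its lowest located minimum at ωB97M-V/def2-TZVP//B3LYP-D3(BJ)/def2-SVP in the gas phase.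

That leaves the standard state, and we give it two entries. The harmonic treatment yields a barrier of 26.9 kcal/mol in free energy (harmonic, 1 M) above the reactant at its lowest located minimum at ωB97M-V/def2-TZVP//B3LYP-D3(BJ)/def2-SVP in the gas phase. Grimme's treatment of the low modes yields a barrier of 27.0 kcal/mol in free energy (low modes after Grimme, 1 M) above the reactant at its lowest located minimum at ωB97M-V/def2-TZVP//B3LYP-D3(BJ)/def2-SVP in the gas phase.

Now we look at where the step leads.

The path has a reaction energy of -45.3 kcal/mol in electronic energy between the minima at the two ends of the path at B3LYP-D3(BJ)/def2-SVP in the gas phase.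

It also has a reaction energy of -53.1 kcal/mol in electronic energy between the minima at the two ends of the path at ωB97M-V/def2-TZVP//B3LYP-D3(BJ)/def2-SVP in the gas phase.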